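`C[C:8](C[C:4](C)=[CH2:1])=[C:6]=O`

A: Start with the bonds. C8-C4 forms and C1-C6 forms. C8-C6 then drops to a single bond, and C4-C1 drops to a single bond as well. The starting molecule is `C[C:8](C[C:4](C)=[CH2:1])=[C:6]=O`.
B: So the ketene end and the alkene end belong to the same chain, with a methylene group as the link between C8 and C4?
A: Yes. Both partners are in a single molecule, and the result is the bicyclic ketone `C[C:8]12C[C:4]1(C)[CH2:1][C:6]2=O`. C8 and C4 each keep a methyl group, and C6 keeps its oxygen.
B: What do the reacting atoms look like at the saddle point?
A: There C8, C4, C1 and C6 form a ring of four atoms.
B: Where do the geometries come from?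
A: The saddle point and the minima on both sides were optimised at B3LYP-D3(BJ)/def2-SVP. Every other level is a single point on those structures.
B: Then I have questions. How high is the climb at the geometry's own level? How does the number move when the dispersion term is left out, and when the level is changed altogether?
A: A convention comes ahead of any number: unless something else is named, an energy here is an electronic energy at B3LYP-D3(BJ)/def2-SVP in the gas phase, and a barrier is counted from the minimum at the reactant end of the path.
B: Good. Now the barriers.
A: Keeping the structures of the saddle point and of the minima on both sides as B3LYP-D3(BJ)/def2-SVP gave them, the barrier in electronic energy above the minimum at the reactant end of the path in the gas phase is 22.8 kcal/mol at B3LYP-D3(BJ)/def2-SVP, 23.2 kcal/mol at B3LYP/def2-SVP and 26.6 kcal/mol at M06-2X/def2-TZVP.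
B: And the reaction energies, in that order of levels?
A: The calculation finds a reaction energy of -0.4 kcal/mol in electronic energy between the minima at the two ends of the path at B3LYP-D3(BJ)/def2-SVP in the gas phase. Next comes a reaction energy of -0.3 kcal/mol in electronic energy between the minima at the two ends of the path at B3LYP/def2-SVP//B3LYP-D3(BJ)/def2-SVP in the gas phase. The third level yields a reaction energy of -2.3 kcal/mol in electronic energy between the minima at the two ends of the path at M06-2X/def2-TZVP//B3LYP-D3(BJ)/def2-SVP in the gas phase.
B: What does the dispersion term do to the barrier?
A: At B3LYP-D3(BJ)/def2-SVP, in electronic energy, the D3(BJ) dispersion term moves the barrier, counted from the minimum at the reactant end of the path, by 0.5 kcal/mol, which counts as about the same.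
B: And the shift for the remaining level?
A: Set against B3LYP-D3(BJ)/def2-SVP, M06-2X/def2-TZVP//B3LYP-D3(BJ)/def2-SVP raises the barrier, counted from the minimum at the reactant end of the path, by 3.9 kcal/mol, both in electronic energy in the gas phase.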